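A: Look at the groups in `C[C:6]#[N+:2][N-:4]/[C:8](C)=[N:3]/C(F)(F)F>>C[c:6]1[n:2][n:4][c:8](C)[n:3]1C(F)(F)F`. C6 carries a methyl group, C8 carries the second methyl group, and N3 carries the trifluoromethyl group. N2 bears the formal positive charge and N4 the formal negative charge.

B: What sits on the two atoms that have to meet?

A: C6 is bonded to its methyl carbon and to N2. N3 is bonded to C8 and to the carbon of the trifluoromethyl group. They are the two ends of the chain C6, N2, N4, C8, N3.

B: And the step itself?

A: The step drawn here, read from left to right, is a ring closure of an N-imidoyl nitrile imine to a 4H-1,2,4-triazole. C6-N3 is the bond that forms. The product holds a five-membered ring. In that ring N3 has three carbon neighbours, one of them still the carbon of the trifluoromethyl group.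

B: In the reactant, C6-N2 is drawn triple, C8-N3 double and N4-C8 single. Do those bonds move while the new one forms? How far has C6-N3 come when the path reaches its top?

A: Charges are IAO charges and bond orders are Wiberg bond orders in the IAO basis, at B3LYP-D3(BJ)/def2-SVP. The optimised saddle point has C6-N3 measuring 2.43 Å at the transition state, with a C6-N3 bond order of 0.16. C6-N3 has covered 10% of the way to its product bond order.

B: And the bonds along the chain at that point?

A: The chain shows a C6-N2 bond order of 2.32, an N4-C8 bond order of 1.28 and a C8-N3 bond order of 1.54.

B: What do the two ends of the new bond carry on the way up?

A: The carbon end has C6 with a charge of 0.13 e at the reactant end of the path and C6 with a charge of 0.20 e at the transition state. The nitrogen end has N3 with a charge of -0.44 e at the reactant end of the path and N3 with a charge of -0.43 e at the transition state.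

B: Where does that put the saddle point between reactant and product? Is there any intermediate stop on the way?

A: The transition state is early, and the path has a single stage.

B: Now the energies. How high is the top?

A: The level is M06-2X/def2-TZVP//B3LYP-D3(BJ)/def2-SVP in the gas phase and the energies are given in electronic energy, unless something else is named; a barrier is counted from the reactant at its lowest located minimum. The step faces a 6.0 kcal/mol barrier in electronic energy above the reactant at its lowest located minimum at M06-2X/def2-TZVP//B3LYP-D3(BJ)/def2-SVP in the gas phase.

B: And where does it end, once the ring is closed?

A: The finished ring has C6-N3 measuring 1.40 Å at the product end of the path. The step ends with a reaction energy of -44.6 kcal/mol in electronic energy between the separate, relaxed molecules of the two sides at M06-2X/def2-TZVP//B3LYP-D3(BJ)/def2-SVP in the gas phase.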